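Bonds to make and break, as drawn: `[c:5]1c(ccc(C(C)(C)C)c1N(C[CH:3]=[CH2:2])C(Nc1cccnc1)=O)C#N>>CC(C)(C)c1ccc(C#N)[c:5]2c1N(C[C@H:3]2[CH2:2])C(=O)Nc1cnccc1`. C3-C5 forms, C2-C3 becomes single, and no drawn bond breaks. As drawn, the step is a five-membered ring closure by an aryl radical on an allyl group.

What surrounds the reacting atoms? C5 is the radical carbon of the benzene ring. One of its ring neighbours carries the cyano group and the other carries the nitrogen. Next along the ring from that nitrogen-bearing carbon comes the carbon with the tert-butyl group. The nitrogen holds two arms: the allyl group, and a carbonyl that bears an amino group with a pyridine ring on it. In the allyl group, a methylene joins the nitrogen to C3, and C3 is double-bonded to the terminal C2. The new ring in the product has five members. C2 stands outside that ring as a methylene radical centre.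

Open questions for the geometry: how far apart are C3 and C5 at the saddle point, and how much has the alkene bond changed there? Compare the three pictures side by side. The drawn double bond measures C2-C3 at 1.33 Å at the start of the path. The calculation yields a C3-C5 separation of 2.33 Å at the saddle point, next to C2-C3 at 1.34 Å in the transition structure. The closed ring shows C3-C5 of length 1.52 Å at the end of the path, with a C2-C3 length of 1.48 Å at the end of the path.

Now the energy: how large is the barrier, and where does the step finish? The origin of both energies and geometries is OrbMol v2 (a neural network potential). Note for later: gas-phase electronic energy is meant, measured from the path's first minimum. The ring closure has a barrier of 1.6 kcal/mol. The whole step carries a -34.7 kcal/mol reaction energy between the path's two minima. A single starting conformer lies behind the barrier. The potential was built to copy ωB97M-V/def2-TZVPD.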